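Let us start with what we have on the board: `C[C:7](C)=[N+:5]=[N-:2].CCC/[CH:8]=[CH:4]/C>>CCC[C@@H:8]1[C:7](C)(C)[N:5]=[N:2][C@H:4]1C`. On the left, C7 carries two methyl groups and no hydrogen; it is joined to N5, and N5 is joined to the terminal N2. N5 bears the positive formal charge and N2 the negative one. In the alkene partner, C8 carries a propyl chain and C4 a methyl group, so each alkene carbon has one alkyl group and one hydrogen.

Now we read across to the right. C7-C8 forms, and N2-C4 forms. C7-N5 drops to a single bond, and C8-C4 drops to a single bond. The formal charges are gone, and the product is a five-membered ring with a nitrogen-nitrogen double bond in it, the two methyl groups on C7, the propyl chain on C8 and the methyl group on C4.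

The step drawn here, read from left to right, is a 1,3-dipolar cycloaddition of a diazo compound to an alkene.

At the saddle point, the reacting atoms C7, N5, N2, C4 and C8 form a ring of five atoms. That saddle point and the minima on both sides are optimised at B3LYP-D3(BJ)/def2-SVP. What does the barrier come to at the level of those geometries? And how far does the number differ when we keep the geometries and change the level?

Unless something else is named, an energy here is an electronic energy at B3LYP-D3(BJ)/def2-SVP in the gas phase and a barrier is counted from the separated molecules.

We leave every structure where it is and do single points, one level at a time. The first brings in another functional and another basis set. With B3LYP-D3(BJ)/def2-SVP as the reference, M06-2X/6-31G(d)//B3LYP-D3(BJ)/def2-SVP gives a barrier, counted from the separated molecules, that is 1.5 kcal/mol higher, in electronic energy in the gas phase. Now we keep that functional and change the basis set. With B3LYP-D3(BJ)/def2-SVP as the reference, M06-2X/def2-TZVP//B3LYP-D3(BJ)/def2-SVP gives a barrier, counted from the separated molecules, that is 4.8 kcal/mol higher, in electronic energy in the gas phase. Then we keep that basis set and change the functional. With B3LYP-D3(BJ)/def2-SVP as the reference, ωB97X-D/def2-TZVP//B3LYP-D3(BJ)/def2-SVP gives a barrier, counted from the separated molecules, that is 5.1 kcal/mol higher, in electronic energy in the gas phase.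

Which brings us to the barriers themselves, level by level. The barrier in electronic energy above the separated molecules in the gas phase, always with the saddle point and the minima on both sides as optimised at B3LYP-D3(BJ)/def2-SVP, comes to 11.7 kcal/mol at B3LYP-D3(BJ)/def2-SVP, 13.2 kcal/mol at M06-2X/6-31G(d), 16.5 kcal/mol at M06-2X/def2-TZVP and 16.8 kcal/mol at ωB97X-D/def2-TZVP.

The step also has its energy from end to end, and we can ask the same question of it: what does each level give for the two separate reactants going to the ring? We begin with the level of the geometries, which has a reaction energy of -35.1 kcal/mol in electronic energy between the separate, relaxed molecules of the two sides at B3LYP-D3(BJ)/def2-SVP in the gas phase. The first single point comes out with a reaction energy of -44.9 kcal/mol in electronic energy between the separate, relaxed molecules of the two sides at M06-2X/6-31G(d)//B3LYP-D3(BJ)/def2-SVP in the gas phase. The second has a reaction energy of -38.7 kcal/mol in electronic energy between the separate, relaxed molecules of the two sides at M06-2X/def2-TZVP//B3LYP-D3(BJ)/def2-SVP in the gas phase. The third, on the same structures, has a reaction energy of -40.2 kcal/mol in electronic energy between the separate, relaxed molecules of the two sides at ωB97X-D/def2-TZVP//B3LYP-D3(BJ)/def2-SVP in the gas phase.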